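Notes to self on the four-way fork of `Cl/[CH:7]=[CH:1]/[CH:5]=[CH2:3]` with `C/[CH:8]=[CH:2]/C#N`. What the paths share comes before anything else. The diene carries chlorine on C7 and has an unsubstituted methylene end at C3. The alkene carries the cyano group on C2 and a methyl group on C8. In every path two carbon-carbon bonds form, the reacting atoms make a ring of six atoms at the transition state, and the product is a cyclohexene. In every path C5-C1 rises to a double bond, while C3-C5, C1-C7 and C8-C2 each drop to a single bond.

Now the fork. In the two ortho paths the new bonds are C3-C8 and C7-C2, so the chlorine-bearing carbon ends up next to the cyano-bearing carbon. In the two meta paths the new bonds are C3-C2 and C7-C8, so the chlorine-bearing carbon ends up next to the methyl-bearing carbon. Each pairing comes in an exo and an endo version, which differ only in the stereocentres of the product. For reference, exo ortho is `Cl/[CH:7]=[CH:1]/[CH:5]=[CH2:3].C/[CH:8]=[CH:2]/C#N>>C[C@@H:8]1[CH2:3][CH:5]=[CH:1][C@H:7](Cl)[C@H:2]1C#N`. Open questions: how long are the two new bonds at each saddle point, which of them has come further, and how high is each barrier?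

A convention before any talk of progress: the bond orders are of Wiberg's kind, in the IAO basis and the charges are IAO charges, at B3LYP-D3(BJ)/def2-SVP. A general point on the saddle points is that the transition state is early in all four paths.

Exo ortho: in the optimised structure, C3-C8 at the transition state of the exo ortho path, 2.09 Å, is shorter than C7-C2, 2.42 Å. On progress, at the transition state of the exo ortho path, C3-C8 is further along than C7-C2.

Exo meta: here C7-C8 at the transition state of the exo meta path, 2.16 Å, is shorter than C3-C2, 2.32 Å.

Endo meta: the geometry says that C7-C8 at the transition state of the endo meta path, 2.22 Å, is shorter than C3-C2, 2.27 Å. On progress, at the transition state of the endo meta path, C7-C8 and C3-C2 are about equally far along.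

Endo ortho: the saddle point is one where C7-C2 at the transition state of the endo ortho path, 2.37 Å, is longer than C3-C8, 2.13 Å.

Energies next, and the convention for them: barriers are counted from the separated molecules; unless something else is named they are given in electronic energy, in the gas phase, at ωB97M-V/def2-TZVP//B3LYP-D3(BJ)/def2-SVP. The calculation gives a 20.6 kcal/mol barrier in electronic energy above the separated molecules at ωB97M-V/def2-TZVP//B3LYP-D3(BJ)/def2-SVP in the gas phase on the exo ortho path. Next in my order comes a 20.2 kcal/mol barrier in electronic energy above the separated molecules at ωB97M-V/def2-TZVP//B3LYP-D3(BJ)/def2-SVP in the gas phase on the exo meta path. Then there is a 21.5 kcal/mol barrier in electronic energy above the separated molecules at ωB97M-V/def2-TZVP//B3LYP-D3(BJ)/def2-SVP in the gas phase on the endo meta path. The fourth saddle point has a 21.6 kcal/mol barrier in electronic energy above the separated molecules at ωB97M-V/def2-TZVP//B3LYP-D3(BJ)/def2-SVP in the gas phase on the endo ortho path. Over the whole set I note a range of 1.4 kcal/mol between the lowest and the highest value of the barrier in electronic energy above the separated molecules at ωB97M-V/def2-TZVP//B3LYP-D3(BJ)/def2-SVP in the gas phase in the series.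

Side by side, keeping the meta pairing and switching exo for endo: going from the exo meta path to the endo meta path raises the barrier in electronic energy above the separated molecules at ωB97M-V/def2-TZVP//B3LYP-D3(BJ)/def2-SVP in the gas phase by 1.3 kcal/mol, from 20.2 kcal/mol to 21.5 kcal/mol. Across both labels at once, the barrier in electronic energy above the separated molecules at ωB97M-V/def2-TZVP//B3LYP-D3(BJ)/def2-SVP in the gas phase on the endo ortho path, 21.6 kcal/mol, is higher than that on the exo meta path, 20.2 kcal/mol. For the other crossed pair, the barrier in electronic energy above the separated molecules at ωB97M-V/def2-TZVP//B3LYP-D3(BJ)/def2-SVP in the gas phase on the endo meta path, 21.5 kcal/mol, and that on the exo ortho path, 20.6 kcal/mol, are about the same.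

How do the two exo paths stand against each other? As computed, the barrier in electronic energy above the separated molecules at ωB97M-V/def2-TZVP//B3LYP-D3(BJ)/def2-SVP in the gas phase of the exo ortho path and that of the exo meta path lie 0.4 kcal/mol apart, which counts as about the same. The verdict to remember: the exo meta path and the exo ortho path lie too close to name a winner.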